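How high is the barrier for this step, and how much does that number depend on the level of theory?

Start with the groups around the reacting atoms in `C[N-:9][N+:5]#[C:3]C(F)(F)F.CC(C)/[CH:1]=[CH:8]\C>>CC(C)[C@@H:1]1[N:9](C)[N:5]=[C:3](C(F)(F)F)[C@@H:8]1C`. N9 carries a methyl group and a formal negative charge. Its neighbour N5 carries a formal positive charge and is triple-bonded to C3, and C3 bears the trifluoromethyl group. In the alkene, C1 carries an isopropyl group, C8 carries a methyl group, and each of the two keeps one hydrogen.

The step drawn here, read from left to right, is a 1,3-dipolar cycloaddition of a nitrile imine to an alkene.

Compare the two sides of the drawing. Two bonds form: C3-C8 and N9-C1. C8-C1 drops to a single bond, and C3-N5, drawn triple on the left, is drawn double on the right. At the saddle point the reacting atoms form a ring of five atoms. That saddle point and the minima on both sides were optimised at B3LYP-D3(BJ)/def2-SVP in the gas phase.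

Two questions are open now. How high is the saddle point above the starting molecules? And what number does each other level give for those same structures?

Let us fix the convention: what follows is electronic energy at B3LYP-D3(BJ)/def2-SVP in the gas phase, with each barrier counted from the separated molecules, wherever nothing else is named. At the level of the optimisation, the calculation has a barrier that comes to 2.3 kcal/mol above the separated molecules, in electronic energy at B3LYP-D3(BJ)/def2-SVP in the gas phase.

Every other level is a single point on those structures, so we can take them one at a time. The single point that sets the dispersion term aside brings a barrier that comes to 11.4 kcal/mol above the separated molecules, in electronic energy at B3LYP/def2-SVP//B3LYP-D3(BJ)/def2-SVP in the gas phase. A different functional comes next, with a barrier that comes to 5.4 kcal/mol above the separated molecules, in electronic energy at ωB97X-D/def2-SVP//B3LYP-D3(BJ)/def2-SVP in the gas phase. Two single points remain, and they share a functional and differ in basis set. The first of the pair has a barrier that comes to 6.8 kcal/mol above the separated molecules, in electronic energy at M06-2X/6-311+G(d,p)//B3LYP-D3(BJ)/def2-SVP in the gas phase. The second of the pair has a barrier that comes to 9.6 kcal/mol above the separated molecules, in electronic energy at M06-2X/def2-TZVP//B3LYP-D3(BJ)/def2-SVP in the gas phase.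

Now the reaction energies, in the same sequence. The level of the optimisation yields a reaction energy of -68.3 kcal/mol between the separate, relaxed molecules of the two sides, in electronic energy at B3LYP-D3(BJ)/def2-SVP in the gas phase. Setting the dispersion term aside yields a reaction energy of -58.1 kcal/mol between the separate, relaxed molecules of the two sides, in electronic energy at B3LYP/def2-SVP//B3LYP-D3(BJ)/def2-SVP in the gas phase. The next functional brings a reaction energy of -78.3 kcal/mol between the separate, relaxed molecules of the two sides, in electronic energy at ωB97X-D/def2-SVP//B3LYP-D3(BJ)/def2-SVP in the gas phase. The last pair has a reaction energy of -73.6 kcal/mol between the separate, relaxed molecules of the two sides, in electronic energy at M06-2X/6-311+G(d,p)//B3LYP-D3(BJ)/def2-SVP in the gas phase, and then a reaction energy of -69.4 kcal/mol between the separate, relaxed molecules of the two sides, in electronic energy at M06-2X/def2-TZVP//B3LYP-D3(BJ)/def2-SVP in the gas phase.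

Back to the barrier, and to how far each level stands from the level of the optimisation. Take the dispersion term on its own.

At B3LYP-D3(BJ)/def2-SVP, in electronic energy, the D3(BJ) dispersion term lowers the barrier, counted from the separated molecules, by 9.1 kcal/mol.

Now the remaining levels, one by one. Set against B3LYP-D3(BJ)/def2-SVP, ωB97X-D/def2-SVP//B3LYP-D3(BJ)/def2-SVP raises the barrier, counted from the separated molecules, by 3.1 kcal/mol; both barriers are in electronic energy in the gas phase. Set against B3LYP-D3(BJ)/def2-SVP, M06-2X/6-311+G(d,p)//B3LYP-D3(BJ)/def2-SVP raises the barrier, counted from the separated molecules, by 4.5 kcal/mol; both barriers are in electronic energy in the gas phase. Set against B3LYP-D3(BJ)/def2-SVP, M06-2X/def2-TZVP//B3LYP-D3(BJ)/def2-SVP raises the barrier, counted from the separated molecules, by 7.3 kcal/mol; both barriers are in electronic energy in the gas phase.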